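The reaction `CCC(=O)C1CC[C:6](=[O+:9][O-:7])[CH2:8]C1>>CCC(=O)[C@H]1CC[C:6]([O:9][OH:7])=[CH:8]C1` has H8-O7 as its new bond and H8-C8 as the bond that breaks. As drawn, from left to right, this step is a 1,4-shift of a hydrogen from the syn alkyl group of a carbonyl oxide to its end oxygen. The reactant is a ketone and a carbonyl oxide in one molecule, built on a saturated six-membered carbon ring. The carbonyl oxide unit stands on the ring carbon C6: C6 is doubly bonded to O9, O9 carries the formal positive charge and a single bond to O7, and the end oxygen O7 carries the formal negative charge. C8 is a ring methylene group directly bonded to C6, and H8 is one of its two hydrogens. The ring carbon three bonds from C6 in either direction round the ring carries a propanoyl group. The product is a ketone and a vinyl hydroperoxide in one molecule, built on a cyclohexene ring, with no formal charges. C8-C6 rises to a double bond, and C6-O9 drops to a single bond. On the product side, the former H8 is bonded to O7, the chain C6, O9, O7, H8 forms the hydroperoxide group, and C8 has one hydrogen. The ring carbon bearing the propanoyl group is drawn with a defined configuration in the product and with none in the reactant.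
By reaction energy is meant the difference between the reactant and the product, each at its lowest located minimum; the comparison is of electronic energies in the gas phase; the geometries come from B3LYP-D3(BJ)/def2-SVP and stay the same at both levels. For this step the calculation gives a reaction energy of -23.1 kcal/mol at M06-2X/def2-TZVP and of -21.4 kcal/mol at ωB97M-V/def2-TZVP: a shift of +1.7 kcal/mol. For this class (63 counted steps), the shift has a median of +1.7 kcal/mol, eight of ten from +1.3 kcal/mol to +2.2 kcal/mol; this step, not one of those counted, lies inside that span. With a further step of this class in hand, the class's rule gives that step's reaction energy at ωB97M-V/def2-TZVP as the one at M06-2X/def2-TZVP plus 1.7 kcal/mol, allowing 0.5 kcal/mol (how far that span reaches from its median); the margin tells how well the one level can stand in for the other in this class, not how accurate either is. Worked on this step, -23.1 kcal/mol plus 1.7 kcal/mol makes -21.4 kcal/mol: the value at ωB97M-V/def2-TZVP, to the tenth; if the 1.7 kcal/mol is left out, the gap comes to 1.7 kcal/mol.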